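`C[C@H:3]1[CH:1]=[C:4](F)[CH2:7][S:5]1(=O)=O`

Methyl on C3, fluorine on C4, two oxygens double-bonded to S5: that is what sits on the reacting atoms in `C[C@H:3]1[CH:1]=[C:4](F)[CH2:7][S:5]1(=O)=O>>C/[CH:3]=[CH:1]\[C:4](F)=[CH2:7].O=[S:5]=O`. The reactant is a five-membered ring of one sulfur and four carbons, with one carbon-carbon double bond. S5 is joined to C3 and C7, and the double bond lies between C1 and C4. C3 is a stereocentre with one hydrogen, C1 carries one hydrogen, and C7 is a methylene next to the sulfur. The ring comes apart in one step: C3-S5 breaks and C7-S5 breaks, and S5 leaves with its two oxygens as sulfur dioxide. Among the carbons, C3-C1 rises to a double bond, C4-C7 rises to a double bond, and C1-C4 drops to a single bond. The new molecule is an open-chain diene: its C3-C1 double bond is drawn in the (Z) form, and C7 is now a terminal methylene.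

The numbers of 35 reactions of our own computing, each, as drawn, a cheletropic loss of sulfur dioxide from a 3-sulfolene to a diene, stand together on a card (a summary in numbers, counted over reactions of one class) of this reaction's class; they all start from a 3-sulfolene with a methyl group on a saturated ring carbon and a group on a double-bond carbon; for each the path counted is the one that forms the new stereogenic double bond in the (Z) form. The card's reactions differ from one another in the group on the double-bond carbon farther from the methyl group; in all else that is drawn they are alike. Measured from the minimum at the reactant end of the path, every barrier here is an electronic energy at ωB97M-V/def2-TZVP//B3LYP-D3(BJ)/def2-SVP in the gas phase. With 37.7 kcal/mol as their median, eight of ten of the card's barriers fall between 36.5 kcal/mol and 39.0 kcal/mol. The card's test on itself: each member is left out in turn and given the median of the others; the mean absolute error is 0.9 kcal/mol, and 94% of the estimates lie within two kcal/mol. The other members' median gives this reaction 37.7 kcal/mol. The calculation on this reaction itself puts the barrier at 36.1 kcal/mol. This reaction's barrier falls under the lower end of the span of eight of ten of the card's barriers. The estimate stands 1.6 kcal/mol too high, which is larger than the 0.9 kcal/mol that the card errs by on the mean. Of the two breaking bonds the card counts, in each reaction, the shorter and the longer; at the saddle point, in eight of ten of the card's reactions the shorter breaking bond (C7-S5 here) measures between 2.16 Å and 2.30 Å; the card's estimate is 2.24 Å, the calculated length 2.24 Å; in eight of ten of the card's reactions the longer breaking bond (C3-S5 here) measures between 2.42 Å and 2.52 Å; the card's estimate is 2.47 Å, the calculated length 2.43 Å.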